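The question: how does the step `C[C@@H:3]([CH:4]=[CH2:6])[CH2:5][C:7](F)=[CH2:2]>>C/[CH:3]=[CH:4]\[CH2:6][CH2:2][C:7](F)=[CH2:5]` run along its path, and how high is its barrier?

As drawn, C3 carries a methyl group and is bonded to C4 and C5, while C7 carries a fluorine and stands between C5 and C2. C4 is doubly bonded to C6, and C7 is doubly bonded to C2. Comparing the two sides, C6-C2 forms and C3-C5 breaks. C4-C3 rises to a double bond and C5-C7 rises to a double bond, while C6-C4 drops to a single bond and C7-C2 drops to a single bond. The product keeps the fluorine on C7 and has the methyl group on C3 cis to C6 across C4-C3. In the calculation the reacting atoms form a ring of six atoms at the transition state, lying roughly as in the boat form of cyclohexane.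

The step drawn here, read from left to right, is a Cope rearrangement.

The forecaster expected a boat arrangement to cost extra energy through eclipsing between the two allyl fragments and through the contact between C4 and C7. The methyl group on C3 should weaken the breaking bond slightly, and the fluorine on C7 should have a roughly neutral effect. The forecaster reasoned that the barrier should be that of a parent-like chair path plus the boat penalty. The forecaster assumed a concerted process with reactant and product of similar stability. It concluded that the transition state should be central, and that C3-C5 and C6-C2 should change together. The path should run through its one transition state in a single stage with no hidden intermediate.

For the energies along the path, what follows is electronic energy at B3LYP-D3(BJ)/def2-SVP in the gas phase, with each barrier counted from the minimum at the reactant end of the path, wherever nothing else is named. The bond orders are of Wiberg's kind, in the IAO basis and the charges are IAO charges.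

On the climb, the bonds to read are C6-C2 and C3-C5: 24% of the way along the stretch of the path in which the bonds change, the electronic energy at B3LYP-D3(BJ)/def2-SVP in the gas phase lies 30.5 kcal/mol above the minimum at the reactant end of the path; C6-C2 measures 2.46 Å (bond order 0.12), C3-C5 measures 1.93 Å (0.73).

Where does the transition state lie? The transition state is reached at 50% of the stretch of the path in which the bonds change. The blind forecast that the transition state would be central holds: the two forming and breaking bonds have made 50% of their change in bond order at the transition state, on average: by that measure (under 40% early, over 60% late) it is central; where it lies on the way, in per cent of the stretch, is another measure.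

How high does the energy stand at that point? The calculation gives a 44.7 kcal/mol barrier above the minimum at the reactant end of the path, in electronic energy at ωB97M-V/def2-TZVP//B3LYP-D3(BJ)/def2-SVP in the gas phase. The path's own barrier is a 38.6 kcal/mol barrier above the minimum at the reactant end of the path, in electronic energy at B3LYP-D3(BJ)/def2-SVP in the gas phase. The blind forecast of 41.0 kcal/mol for the barrier in electronic energy above the minimum at the reactant end of the path at B3LYP-D3(BJ)/def2-SVP in the gas phase came out 2.4 kcal/mol too high.

In what sequence do C3-C5 and C6-C2 change? C3-C5 reaches half of its change at 44% of the stretch of the path in which the bonds change, and C6-C2 reaches half of its change at 56% of that stretch. The blind forecast that the two bonds would change together along the path has the numbers leaning against it: they put C3-C5 ahead, though not by enough on every measure for a firm call.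

Taking the path as a whole, the forecast that the path would run in one stage holds: along the path the bonds change in one stage.

Beyond the transition state, the bonds to read are C6-C2 and C3-C5: 76% of the way along the stretch of the path in which the bonds change, the electronic energy at B3LYP-D3(BJ)/def2-SVP in the gas phase lies 30.1 kcal/mol above the minimum at the reactant end of the path; C6-C2 measures 1.92 Å (bond order 0.75), C3-C5 measures 2.46 Å (0.12).

The point at 76% of that stretch is not the path's end: its energy stands 32.0 kcal/mol above the minimum at the product end of the path. The step has a reaction energy of -1.9 kcal/mol between the minima at the two ends of the path, in electronic energy at B3LYP-D3(BJ)/def2-SVP in the gas phase.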